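What sits on the reacting atoms? The drawing is all there is to go on: `COc1ncc(-c2nc3CN(c4cnn(c4)C[C:2]#[CH:8])C(=O)c3cc2)cc1OC.c1(ccc(C[N:9]=[N+:3]=[N-:1])cc1)F>>c1cc(F)ccc1C[n:9]1[c:2]([cH:8][n:1][n:3]1)Cn1ncc(c1)N1Cc2c(ccc(-c3cc(c(nc3)OC)OC)n2)C1=O`. In the substrate, C8 is the terminal alkyne carbon and carries a hydrogen. C2, its partner in the triple bond, carries a methylene group, and that methylene is tied to a nitrogen of the pyrazole ring. In the fluorobenzyl azide, N9 is bonded to the benzylic methylene, N3 is the central nitrogen with the formal positive charge, and N1 is the terminal nitrogen with the formal negative charge. Two bonds have to form, C8-N1 and C2-N9. The product holds a new ring of five atoms. As drawn, the step is a cycloaddition of an azide to a terminal alkyne that gives the 1,5-triazole.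

What can be argued from the structures? The forecaster was given the structures, the bonds that change, the method and the questions, and no number. The forecaster reasoned that the methylene spacer would leave the alkyne only a mild inductive pull from the pyrazole nitrogen. The forecaster reasoned that the pair should behave like a simple alkyl alkyne with an alkyl azide. The forecaster expected the barrier to come mostly from bending the azide and the alkyne out of linearity. Placing the two substituted centres next to each other should add a small penalty. The forecaster reasoned that C2-N9 should be the longer forming bond at the transition state because it joins two substituted atoms. The bond between the terminal atoms C8 and N1 should be the shorter one. OrbMol v2 (a neural network potential) supplied both geometries and energies. The potential stands in for ωB97M-V with def2-TZVPD. A small network taught on similar steps at the potential's target DFT level corrected geometries and energies alike.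

How long are the forming bonds at the saddle point? The optimised structure has C8-N1 of length 2.10 Å and C2-N9 at 2.16 Å in the transition state. The forecast of 2.10 Å for C8-N1 turned out right to the printed digit. The guess of 2.24 Å for C2-N9 proved 0.08 Å too long. What scale do those distances need? Set beside them, the computation finds a C8-N1 length of 1.36 Å at the end of the path and a C2-N9 distance of 1.35 Å at the product end.

Distances give one measure, and a second is wanted. Wiberg bond orders and charges are from GFN2-xTB. The forming bonds carry a bond order of 0.30 for C8-N1 in the transition state and a bond order of 0.23 for C2-N9. And inside each partner? The saddle point shows a bond order of 2.58 for C8-C2, a bond order of 1.48 for N9-N3 and a bond order of 2.05 for N3-N1. Which partner gives electrons? The substrate has given up electron density at the saddle point, and the fluorobenzyl azide has taken up electron density at the saddle point.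

How high is the barrier, then? One thing has to be fixed for that: numbers mean gas-phase electronic energy, measured from the two partners' complex. The climb comes out as a barrier of 22.1 kcal/mol. Concerning the height, the blind guess of 23.0 kcal/mol for the barrier lay 0.9 kcal/mol too high. And the balance of the step? The calculation closes it with a reaction energy of -71.9 kcal/mol, from the first minimum to the last. The start is one located arrangement of the partners, in one conformer, which need not be the lowest.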